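`[H]/[N:5]=[C:1](C)/[C:3](N(C)C)=[N:7]\[H]`

Three bonds carry this step: N5-H7 forms, C3-C1 breaks, and N7-H7 breaks. The reactant `[H]/[N:5]=[C:1](C)/[C:3](N(C)C)=[N:7]\[H]` holds two imine groups joined through the carbon-carbon bond between C1 and C3. C1 bears a methyl group and the imine nitrogen N5; C3 bears the dimethylamino group and the imine nitrogen N7, which carries H7. When H7 passes from N7 to N5 and the central bond is cut, the molecule falls into two fragments. One is `CN(C)[C:3]#[N:7]`, in which C3-N7 rises to a triple bond as drawn. The other is `C[C-:1]=[NH2+:5]`, drawn with a negative formal charge on C1 and a positive one on N5, which now carries two hydrogen atoms. The whole change reads `[H]/[N:5]=[C:1](C)/[C:3](N(C)C)=[N:7]\[H]>>CN(C)[C:3]#[N:7].C[C-:1]=[NH2+:5]`.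

The saddle point and the minima on both sides of it were optimised at B3LYP-D3(BJ)/def2-SVP in the gas phase; every other level enters as a single point on those structures. How high is the barrier of this fragmentation, and by how much does the number differ between the levels? What does the dispersion term contribute? Throughout, energies are given in electronic energy at B3LYP-D3(BJ)/def2-SVP in the gas phase, unless something else is named, and a barrier is counted from the minimum at the reactant end of the path.

The shifts are taken up ahead of the barriers. For the dispersion term, at B3LYP-D3(BJ)/def2-SVP, in electronic energy, the D3(BJ) dispersion term raises the barrier, counted from the minimum at the reactant end of the path, by 1.2 kcal/mol. For the remaining level, in electronic energy in the gas phase, the change from B3LYP-D3(BJ)/def2-SVP to ωB97M-V/def2-TZVP//B3LYP-D3(BJ)/def2-SVP raises the barrier, counted from the minimum at the reactant end of the path, by 1.8 kcal/mol.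

The barriers themselves are then stated level by level. In the calculation, the barrier in electronic energy above the minimum at the reactant end of the path in the gas phase, always with the saddle point and the minima on both sides as optimised at B3LYP-D3(BJ)/def2-SVP, comes to 52.1 kcal/mol at B3LYP-D3(BJ)/def2-SVP, 50.9 kcal/mol at B3LYP/def2-SVP and 53.9 kcal/mol at ωB97M-V/def2-TZVP.

What does the fragmentation cost between the minima at the two ends? The geometry's own level yields a reaction energy of 43.8 kcal/mol in electronic energy between the minima at the two ends of the path at B3LYP-D3(BJ)/def2-SVP in the gas phase. With the dispersion term left out, the calculation finds a reaction energy of 40.2 kcal/mol in electronic energy between the minima at the two ends of the path at B3LYP/def2-SVP//B3LYP-D3(BJ)/def2-SVP in the gas phase. The single point at the remaining level returns a reaction energy of 43.4 kcal/mol in electronic energy between the minima at the two ends of the path at ωB97M-V/def2-TZVP//B3LYP-D3(BJ)/def2-SVP in the gas phase.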